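Read the two molecules as drawn. The diene `CC[C:9]1=[CH:7][CH:6]=[CH:4]C1` is a five-membered ring; one end of its diene unit, C9, carries an ethyl group, while the other end, C4, carries only hydrogen. Both ends are joined to the ring's one saturated methylene carbon. In the alkene `O=C[C:3](Cl)=[CH2:5]`, C3 bears a chlorine atom and an aldehyde group, and C5 is a plain methylene end.

Which bonds have to change to reach `CC[C@@:9]12C[C@@H:4]([CH:6]=[CH:7]1)[CH2:5][C@@:3]2(Cl)C=O`? C9-C3 forms and C4-C5 forms, so the two substituted carbons are joined to each other and the two unsubstituted ends likewise. C9-C7, C6-C4 and C3-C5 each drop to a single bond. C7-C6 rises to a double bond. The methylene carbon of the diene ring becomes the bridge of a bicyclic product.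

What shape does the saddle point take? The reacting atoms form a ring of six atoms, the arrangement is endo, and the aldehyde partner is s-cis.

How high is the barrier? That question has an answer only once a convention is fixed. Here energies are given in electronic energy at ωB97M-V/def2-TZVP//B3LYP-D3(BJ)/def2-SVP in the gas phase, unless something else is named, and a barrier is counted from the separated molecules. Under that convention the saddle point stands for an 8.9 kcal/mol barrier in electronic energy above the separated molecules at ωB97M-V/def2-TZVP//B3LYP-D3(BJ)/def2-SVP in the gas phase.

What do other levels make of the very same geometries? Side by side, with the saddle point and the minima on both sides kept as optimised at B3LYP-D3(BJ)/def2-SVP, the barrier in electronic energy above the separated molecules in the gas phase comes to 0.8 kcal/mol at B3LYP-D3(BJ)/def2-SVP, 11.9 kcal/mol at B3LYP/6-31G(d), 8.0 kcal/mol at M06-2X/def2-TZVP, 5.8 kcal/mol at ωB97X-D/def2-SVP and 8.9 kcal/mol at ωB97M-V/def2-TZVP.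

How does each of them stand against the level at which the geometries were optimised? Taking them one at a time, set against B3LYP-D3(BJ)/def2-SVP, ωB97X-D/def2-SVP//B3LYP-D3(BJ)/def2-SVP raises the barrier, counted from the separated molecules, by 4.9 kcal/mol, both in electronic energy in the gas phase. Next, set against B3LYP-D3(BJ)/def2-SVP, M06-2X/def2-TZVP//B3LYP-D3(BJ)/def2-SVP raises the barrier, counted from the separated molecules, by 7.2 kcal/mol, both in electronic energy in the gas phase. Then, set against B3LYP-D3(BJ)/def2-SVP, B3LYP/6-31G(d)//B3LYP-D3(BJ)/def2-SVP raises the barrier, counted from the separated molecules, by 11.0 kcal/mol, both in electronic energy in the gas phase.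

What does a surrounding medium do to the number? To begin, going from the gas phase to a conductor-like polarizable continuum model of toluene at B3LYP-D3(BJ)/def2-SVP, in electronic energy, moves the barrier, counted from the separated molecules, by 0.3 kcal/mol, which counts as about the same. Next, going from the gas phase to the SMD (solvation model based on density) continuum model of toluene at B3LYP-D3(BJ)/def2-SVP, in electronic energy, moves the barrier, counted from the separated molecules, by 0.8 kcal/mol, which counts as about the same.

And with another solvent around the molecules? Here, going from the gas phase to a conductor-like polarizable continuum model of acetonitrile at B3LYP-D3(BJ)/def2-SVP, in electronic energy, moves the barrier, counted from the separated molecules, by 0.7 kcal/mol, which counts as about the same. Finally, going from the gas phase to the SMD (solvation model based on density) continuum model of acetonitrile at B3LYP-D3(BJ)/def2-SVP, in electronic energy, moves the barrier, counted from the separated molecules, by 0.2 kcal/mol, which counts as about the same.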